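What is the barrier of each of the two reactions below in each kind of energy, from electronic energy to free energy, and which step between those kinds moves the gap between them the most?

Bonds that form or break come straight from the drawings: `C[CH:7](C)[C@H:10]1C[C@H:12]1[OH:8]>>C[C:7](C)=[CH:10]C[CH:12]=[O:8].[H][H]` is the first reaction and `C=[C:11]([O:9][C:4](=C)C)[NH2:13]>>C=[C:4](C)[NH2:13].C=[C:11]=[O:9]` is the second reaction.

Take the first reaction. One bond forms there, H7-H8, and three bonds break: C7-H7, C10-C12 and O8-H8. Two other bonds change order: C7-C10 rises to a double bond, and C12-O8 rises to a double bond. The reactant is a cyclopropanol, with a three-membered ring made of C10, C12 and one unlabelled methylene carbon. C12 bears the hydroxyl group, which holds O8 and H8, and C10 bears an isopropyl group. C7 is the central carbon of that isopropyl group: it carries two methyl groups and H7, and it is bonded to C10. The drawing marks C10 and C12 as stereocentres. C10-C12 breaks, the ring opens, and the methylene carbon stays on as the link between C10 and C12 in an open chain. C7 gives up H7, O8 gives up H8, and those two hydrogen atoms leave as one molecule of hydrogen. What stands at the end, beside the hydrogen molecule, is an aldehyde with six carbons: two methyl groups on C7, a carbon-carbon double bond from C7 to C10, the methylene carbon, and the aldehyde group at C12. The ring, the hydroxyl group and both stereocentres are gone. At the saddle point the reacting atoms form a ring of six atoms: H8, O8, C12, C10, C7 and H7, in that order. Each of the six links of that ring changes: three break, one forms and two gain order.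

Now the second reaction. C4-N13 forms, C4-O9 and C11-N13 break, and C11-O9 rises to a double bond. The reactant is an open-chain ether in which O9 joins C4 to C11. C11 bears a methylene group through a double bond and also the amino group, whose nitrogen is N13. C4 bears a methylene group through a double bond and also a methyl group. The molecule is thus an ether with a carbon-carbon double bond on each side of O9. In the step the amino group moves from C11 to C4, and C4 parts from O9, so the one molecule falls into two. One product holds C4 with its methyl group, its methylene group and the amino group: an enamine. The other holds C11 with its methylene group and O9: ketene, with two double bonds side by side at C11. Both carbon-carbon double bonds of the reactant are still there in the products, and every bond to hydrogen stays whole. At the saddle point the reacting atoms form a ring of four atoms: C4, O9, C11 and N13, in that order. All four links of that ring change: two break, one forms and one gains order.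

Side by side, the drawings share three features. Each reactant is one uncharged molecule of seven heavy atoms, and each reaction ends with two molecules. Each ends with a carbon-oxygen double bond where its reactant has a single bond: the aldehyde group in the first reaction, ketene in the second reaction. Each changes its bonds round one closed ring of reacting atoms. Differences stand in the same drawings. The first reactant holds a ring, and the second holds none. The first reaction keeps all seven heavy atoms in one product and gives off only hydrogen atoms; the second reaction divides its heavy atoms, four to the enamine and three to ketene. A carbon-carbon bond breaks in the first reaction and a carbon-carbon double bond appears; in the second reaction the carbon-carbon bonds stay as they are, and the bonds that break both run to a heteroatom. Nitrogen appears in the second reaction alone. The oxygen starts as a hydroxyl oxygen in the first reaction and as an ether oxygen in the second reaction.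

On the two drawings, one or more of the bonds that form or break in the first reaction end at a hydrogen atom, in the second reaction none does; both start from one molecule and end as more than one; the two are paired because their electronic barriers lie within 5.0 kcal/mol, their heavy atoms within three, they share no molecule and are not of one class.

Every atom of each reactant reappears in its products. Each barrier is counted from the minimum at the reactant end of the path; all stand at ωB97M-V/def2-TZVP on geometries from B3LYP-D3(BJ)/def2-SVP in the gas phase. Zero-point and thermal terms come from a frequency calculation at B3LYP-D3(BJ)/def2-SVP, at 298.15 K. The cyclopropanol comes first, the amino ether right behind it. From electronic energy to free energy, the first reaction's barrier in kcal/mol reads 57.9 (electronic energy), 52.2 (zero-point energy added), 52.0 (enthalpy), 52.7 (free energy, harmonic, 1 atm), 52.4 (free energy, low modes after Grimme, 1 M). The barrier of the second reaction, kind by kind, in kcal/mol: 56.7 (electronic energy), 55.1 (with zero-point energy), 54.9 (enthalpy), 55.6 (free energy, harmonic, 1 atm), 55.4 (free energy, low modes after Grimme, 1 M).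

Each drawing has one species left of the arrow and two right of it. Moving the standard state from 1 atm to 1 M leaves both free-energy barriers as they are: in each reaction one species goes in and one saddle point comes out. The low modes' treatment after Grimme moves the first reaction's barrier by -0.3 and the second's by -0.2 kcal/mol in the last step, apart from the standard state.

In electronic energy the first reaction's barrier is the higher by 1.2 kcal/mol; in free energy (low modes after Grimme, 1 M) the second reaction's is, by 3.0 kcal/mol: the order has turned round. Zero-point energy gives -4.1, the step to enthalpy 0.0, the step to free energy 0.0 and the last step -0.1 kcal/mol to the first reaction's barrier less the second's: in sum -4.2 kcal/mol, from +1.2 kcal/mol in electronic energy to -3.0 kcal/mol in free energy (low modes after Grimme, 1 M); a plus raises the first reaction's barrier against the second's. Of the four steps zero-point energy moves the gap most; among pairs of this kind (a hydrogen at the changing bonds in one reaction alone; both from one molecule to more than one) drawn as this one is, computed alike, in which one step leads at all, it is that step in 81 of every 100. Zero-point energy shifts the first reaction's barrier by -5.7 and the second reaction's by -1.6 kcal/mol; 4.1 kcal/mol lies between the two steps, and the lower one is the first reaction's.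

C7-H7 sits in the isopropyl group of the cyclopropanol, on the carbon bonded to ring atom C10. Above 2,500 cm-1 the first reaction has twelve modes in the reactant and ten at the saddle point, the second nine and nine; in both the first count equals the number of bonds to hydrogen atoms; in the first reaction two bonds to hydrogen break, C7-H7 and O8-H8, and two such modes are missing at the saddle point; in the second reaction none breaks and none is missing. The cyclopropanol carries its hydrogens on carbon and oxygen, the amino ether on carbon and nitrogen. The first reaction's zero-point step has -9.8 from the modes above 2,500 cm-1 and +4.1 kcal/mol from all other modes together, the second's -0.3 and -1.3 kcal/mol: the part of the modes above 2,500 cm-1 is the lower in the first reaction, by 9.5 kcal/mol. For the pair drawn at the start, the zero-point step is the lower where a hydrogen is among the atoms whose bonds form or break, as in 82 of 100 pairs of this kind; here every pair of the kind is counted, whichever step leads, and only the two zero-point steps are compared. The modes above 2,500 cm-1 are the stretches of the bonds to hydrogen; in the first reaction the two bonds to hydrogen that break have no such stretch at the saddle point, and these stretches' zero-point energy comes off the barrier; all other modes together take back 5.4 kcal/mol of the 9.5 kcal/mol that the modes above 2,500 cm-1 put between the two zero-point steps.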